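What does swapping the methyl group on the nitrile oxide carbon for a chlorine do to this cycloaddition?

Let us begin with the drawing, because a good deal can be read off it before any calculation. The methyl member is `C[C:2]#[N+:4][O-:3].CC[C:1]#[C:9]C>>CC[c:1]1[c:2](C)[n:4][o:3][c:9]1C`, and the chloro member is `Cl[C:2]#[N+:4][O-:3].CC[C:1]#[C:9]C>>CC[c:1]1[c:2](Cl)[n:4][o:3][c:9]1C`. In the nitrile oxide `C[C:2]#[N+:4][O-:3]` a methyl group sits on C2, and in `[O-:3][N+:4]#[C:2]Cl` a chlorine sits in that same place. C2 is joined by a triple bond to N4, which carries a positive charge, and N4 is joined to O3, which carries a negative one. The partner `C[C:9]#[C:1]CC` is the same in both members, with an ethyl group on C1 and a methyl group on C9. C2-C1 forms and O3-C9 forms, so a ring of five atoms closes through C1, C2, N4, O3 and C9. The varied group therefore stands directly on an atom that gains a bond.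

From the structures alone, the forecaster reasoned that the dipole would act as the acceptor toward the dialkyl alkyne. It thought that a methyl group on C2 would weaken that interaction and tend to raise the barrier. The forecaster expected chlorine to pull the empty orbital of the dipole down and to make C2 a better acceptor. It judged that the inductive effect of chlorine would outweigh any donation from its lone pair. The forecaster concluded that the chloro member would have the lower barrier, with a gap to match an inductive perturbation at one end of the dipole.

What follows is electronic energy at ωB97M-V/def2-TZVP on geometries from B3LYP-D3(BJ)/def2-SVP in the gas phase, with each barrier counted from the separated molecules, wherever nothing else is named. On the ordering of the two barriers, the blind forecast that the chloro member would have the lower barrier holds: the barrier in electronic energy above the separated molecules at ωB97M-V/def2-TZVP//B3LYP-D3(BJ)/def2-SVP in the gas phase for the chloro member, 11.5 kcal/mol, is lower than that for the methyl member, 17.1 kcal/mol. Written as a difference, the barrier in electronic energy above the separated molecules at ωB97M-V/def2-TZVP//B3LYP-D3(BJ)/def2-SVP in the gas phase of the chloro member lies 5.6 kcal/mol below that of the methyl member. As for the size of that gap, the blind forecast of 2.0 kcal/mol for the gap by which the chloro member would lie below the other, both barriers taken in electronic energy above the separated molecules at ωB97M-V/def2-TZVP//B3LYP-D3(BJ)/def2-SVP in the gas phase, came out 3.6 kcal/mol too small.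

Now we can look at each member's transition state. The bond orders are of Wiberg's kind, in the IAO basis and the charges are IAO charges, at B3LYP-D3(BJ)/def2-SVP. As to its place on the path, the transition state is early in both members. The varied group stands on C2, so we look at that atom now. At C2, the charge on C2 at the transition state of the methyl member, 0.03 e, is more positive than that at the transition state of the chloro member, -0.07 e. At the other end of the nitrile oxide unit, the charge on O3 at the transition state of the methyl member, -0.34 e, is more negative than that at the transition state of the chloro member, -0.31 e. Then take the forming bonds C2-C1 and O3-C9 and the alkyne carbons C1 and C9, where the two members are about the same in the share of its change in bond order that C2-C1 has made, the share of its change in bond order that O3-C9 has made, the charge on C1 and the charge on C9, all at the transition state.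

The step ends at the isoxazoles `CCc1c(C)noc1C` and `CCc1c(Cl)noc1C`, and for that end of the path the reaction energy in electronic energy between the separate, relaxed molecules of the two sides at ωB97M-V/def2-TZVP//B3LYP-D3(BJ)/def2-SVP in the gas phase for the chloro member, -95.6 kcal/mol, is lower than that for the methyl member, -82.9 kcal/mol. Finally, back at the level of the geometries, the barrier in electronic energy above the separated molecules at B3LYP-D3(BJ)/def2-SVP in the gas phase for the methyl member, 13.1 kcal/mol, is higher than that for the chloro member, 6.7 kcal/mol.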